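`Clc1ccccc1[N:7]=[N+:4]=[N-:2].C[C:6](C)=[CH2:9]`

Student: When the azide adds to the alkene, what happens to the two new bonds along the way, and how high is the climb?

Start with the ring, which is where everything takes place. The reacting atoms are N7, N4 and N2 of the azide and C6 and C9 of the alkene, and at the transition state they form a ring of five atoms. The azide is `Clc1ccccc1[N:7]=[N+:4]=[N-:2]`. N7 is the nitrogen attached to the chlorophenyl ring, N4 is the central nitrogen with the formal positive charge, and N2 is the terminal nitrogen with the formal negative charge. The alkene is `C[C:6](C)=[CH2:9]`. C6 carries the two methyl groups, and C9 is the methylene end.

Now compare this with the product, `C[C:6]1(C)[N:2]=[N:4][N:7](c2ccccc2Cl)[CH2:9]1`. Two bonds are new. N7-C9 forms, joining the aryl-bearing nitrogen to the methylene carbon. N2-C6 forms, joining the terminal nitrogen to the carbon with the two methyl groups. Inside the ring, C9-C6 drops to a single bond, and N7-N4 drops to a single bond as well. The double bond that remains in the drawn product lies between N2 and N4.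

The drawings leave several things open. How long are the two new bonds at the reactant end of the path, and how long at the product end? Where along the path does the transition state lie? How high is the barrier?

Two conventions come in here, and they apply to everything below. For the energies, the level is B3LYP-D3(BJ)/def2-SVP in the gas phase and the energies are given in electronic energy, unless something else is named; a barrier is counted from the complex of the two partners. For the bonds, the bond orders are of Wiberg's kind, in the IAO basis.

Take the reactant end and look at the two contacts between nitrogen and carbon: 3% into the stretch of the path in which the bonds change, the electronic energy at B3LYP-D3(BJ)/def2-SVP in the gas phase stands at 12.3 kcal/mol above the complex of the two partners; N7-C9 is 2.50 Å long (bond order 0.06), N2-C6 is 2.55 Å long (0.05).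

The next thing to look for is the top of the path. According to the calculation, the transition state lies at 42% of the stretch of the path in which the bonds change, and judged by how far the bond changes have come, the transition state is early. As for the overall form, the path has a single stage.

You asked about the two new bonds, so here is how each of them is placed on the path. For the bond at the methylene end, N7-C9 is half changed at 56% of the stretch of the path in which the bonds change. For the bond at the carbon with the methyl groups, N2-C6 is half changed at 52% of that stretch.

Then the height. The path's own level gives a barrier in electronic energy above the complex of the two partners at B3LYP-D3(BJ)/def2-SVP in the gas phase that comes to 21.1 kcal/mol. A second level, applied to the same geometries, yields a barrier in electronic energy above the complex of the two partners at ωB97M-V/def2-TZVP//B3LYP-D3(BJ)/def2-SVP in the gas phase that comes to 24.5 kcal/mol.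

Finally go to the product end and look again at the same two contacts, now as ring bonds: 96% into the stretch of the path in which the bonds change, the electronic energy at B3LYP-D3(BJ)/def2-SVP in the gas phase stands at 8.1 kcal/mol below the complex of the two partners; N7-C9 is 1.61 Å long (bond order 0.89), N2-C6 is 1.60 Å long (0.89).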